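The forecaster could see the drawn structures, the bonds that change, the level and the medium. It could see no number of the calculation.

The structures are these: `Clc1ccccc1-c1cc[c:8]([N:1]=[N+:5]=[N-:6])[n:3]c1>>Clc1ccccc1-c1cc[c:8]2[n:1][n:5][n:6][n:3]2c1`. As drawn, from left to right, this step is an azide-tetrazole ring closure.

What do the drawings say? An azide chain of N1, N5 and N6 stands on C8 of a ring, and N3, the ring nitrogen, is bonded to C8. On the left N6 is bonded to N5 alone. On the right it is bonded to N3 as well, so a ring closes. The product has a five-membered ring fused to a six-membered one. N3-N6 is the new bond. A chlorophenyl group stands on the six-membered ring in both drawings, and none of its atoms carries a label.

How high should the barrier be? The forecaster reasoned that the azide would have to bend strongly toward N3. It reasoned that the lone pair on N3 would be forced against N6, and it thought this cost would leave a real barrier. The forecaster judged that the chlorophenyl group would matter only mildly. It assumed that a ring nitrogen with an available lone pair and a coplanar azide would be all that the closure needed. It argued that the gas phase would offer no polar medium to help the more polar closed form.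

What should the transition state look like? The forecaster expected the azide to be appreciably bent there. It expected N3-N6 to be shorter than the separation in the open azide and much longer than the finished bond. It concluded that the geometry would lie between the two ends, neither early nor late but central.

How high is the climb, then? Unless something else is named, an energy here is a free energy (low modes after Grimme, 1 M) at ωB97M-V/def2-TZVP on geometries from B3LYP-D3(BJ)/def2-SVP in the gas phase, and a barrier is counted from the minimum at the reactant end of the path. The calculation gives a barrier of 20.3 kcal/mol in free energy (low modes after Grimme, 1 M) above the minimum at the reactant end of the path at ωB97M-V/def2-TZVP//B3LYP-D3(BJ)/def2-SVP in the gas phase. The blind forecast of 21.0 kcal/mol for the barrier in free energy (low modes after Grimme, 1 M) above the minimum at the reactant end of the path at ωB97M-V/def2-TZVP//B3LYP-D3(BJ)/def2-SVP in the gas phase lies 0.7 kcal/mol over the calculated value and counts as a hit.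

What is the closed ring worth against the open azide? The step has a -2.5 kcal/mol reaction energy in free energy (low modes after Grimme, 1 M) between the minima at the two ends of the path at ωB97M-V/def2-TZVP//B3LYP-D3(BJ)/def2-SVP in the gas phase.

How close do the two nitrogens come at the saddle point? The optimised structure has an N3-N6 distance of 1.97 Å at the transition state. The forecast of 2.05 Å for N3-N6 is 0.08 Å longer than the calculated value and counts as a hit. The closed ring has an N3-N6 distance of 1.35 Å at the product end of the path.

Does the path pause anywhere on the way? Along the path the bonds change in one stage.

What happens at the two nitrogens that meet? Bond orders are Wiberg bond orders in the IAO basis and charges are IAO charges, at B3LYP-D3(BJ)/def2-SVP. For N3 the calculation has -0.31 e on N3 at the reactant end of the path and -0.18 e on N3 at the transition state. For N6 it has -0.13 e on N6 at the reactant end of the path and -0.07 e on N6 at the transition state.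

How far have the bonds come at the saddle point? The structure carries N3-N6 with a bond order of 0.45, beside C8-N1 with a bond order of 1.19 and N5-N6 with a bond order of 2.09. N3-N6 stands at 37% of its change in bond order. The blind forecast that the transition state would be central does not hold: the transition state is early.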